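Start with what you can read off the drawing: `N#C[C:11]1=[C:3](C#N)[C@@H:10]2[CH2:8][CH2:5][C@H:6]1[CH:2]=[C:7]2c1ccc(F)cc1>>N#C[c:11]1[c:3](C#N)[cH:10][c:7](-c2ccc(F)cc2)[cH:2][cH:6]1.[CH2:8]=[CH2:5]`. What sits on or next to the reacting atoms? C10 and C6 are the bridgeheads, and C8 and C5 make up the saturated bridge between them. A cyano group stands on C3 and another on C11, each one atom away from a bridgehead. The fluorophenyl group stands on C7, right beside C10.

Which bonds have to go? C10-C8 and C6-C5 break, the bridge leaves as `C=C`, and the remaining ring ends up as the arene `N#Cc1ccc(-c2ccc(F)cc2)cc1C#N`.

As drawn, from left to right, this step is a retro-Diels-Alder loss of an alkene from a bicyclooctadiene to an arene.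

What would you expect from the structures alone? The forecaster reasoned that both bonds would still be stretching at the saddle point with only partial compensation from the new ring. It expected the cyano groups to ease that cost a little. The forecaster judged that the new ring would be offset by turning two strong bonds into one pi bond and that the conjugation of the cyano and aryl groups would still tilt the reaction downhill.

How high is the barrier, then? What follows is electronic energy at ωB97M-V/def2-TZVP on geometries from B3LYP-D3(BJ)/def2-SVP in the gas phase wherever nothing else is named, with each barrier counted from the reactant at its lowest located minimum. The calculation gives the step a barrier of 36.7 kcal/mol in electronic energy above the reactant at its lowest located minimum at ωB97M-V/def2-TZVP//B3LYP-D3(BJ)/def2-SVP in the gas phase. The blind forecast of 36.0 kcal/mol for the barrier in electronic energy above the reactant at its lowest located minimum at ωB97M-V/def2-TZVP//B3LYP-D3(BJ)/def2-SVP in the gas phase came out 0.7 kcal/mol too low, which counts as a hit.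

Now bring in the vibrations, one kind of energy at a time. First you get a barrier of 33.7 kcal/mol in electronic energy with zero-point energy above the reactant at its lowest located minimum at ωB97M-V/def2-TZVP//B3LYP-D3(BJ)/def2-SVP in the gas phase. Next comes a barrier of 34.1 kcal/mol in enthalpy above the reactant at its lowest located minimum at ωB97M-V/def2-TZVP//B3LYP-D3(BJ)/def2-SVP in the gas phase. And free energy? Here the step has a barrier of 33.5 kcal/mol in free energy (harmonic, 1 atm) above the reactant at its lowest located minimum at ωB97M-V/def2-TZVP//B3LYP-D3(BJ)/def2-SVP in the gas phase.

The treatment of low modes after Grimme gives each vibration an entropy between that of a harmonic oscillator and that of a free rotor, closer to the rotor the softer the vibration, while zero-point energy and enthalpy stay harmonic. Applied here, it yields a barrier of 33.4 kcal/mol in free energy (low modes after Grimme, 1 atm) above the reactant at its lowest located minimum at ωB97M-V/def2-TZVP//B3LYP-D3(BJ)/def2-SVP in the gas phase. What does the standard state do? You read a barrier of 33.5 kcal/mol in free energy (harmonic, 1 M) above the reactant at its lowest located minimum at ωB97M-V/def2-TZVP//B3LYP-D3(BJ)/def2-SVP in the gas phase, and then a barrier of 33.4 kcal/mol in free energy (low modes after Grimme, 1 M) above the reactant at its lowest located minimum at ωB97M-V/def2-TZVP//B3LYP-D3(BJ)/def2-SVP in the gas phase.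

What happens if you keep the structures and change the method? Keeping the structures of the saddle point and of the minima on both sides as B3LYP-D3(BJ)/def2-SVP gave them, the barrier in electronic energy above the reactant at its lowest located minimum in the gas phase is 30.9 kcal/mol at B3LYP-D3(BJ)/def2-SVP, 33.6 kcal/mol at M06-2X/def2-TZVP, 34.9 kcal/mol at PBE0-D3(BJ)/def2-TZVP and 36.7 kcal/mol at ωB97M-V/def2-TZVP. Measured against the geometry's own level, in electronic energy in the gas phase, the change from B3LYP-D3(BJ)/def2-SVP to M06-2X/def2-TZVP//B3LYP-D3(BJ)/def2-SVP raises the barrier, counted from the reactant at its lowest located minimum, by 2.7 kcal/mol. Likewise, in electronic energy in the gas phase, the change from B3LYP-D3(BJ)/def2-SVP to PBE0-D3(BJ)/def2-TZVP//B3LYP-D3(BJ)/def2-SVP raises the barrier, counted from the reactant at its lowest located minimum, by 4.0 kcal/mol.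

And a surrounding medium? Going from the gas phase to a conductor-like polarizable continuum model of acetonitrile at B3LYP-D3(BJ)/def2-SVP, in electronic energy, lowers the barrier, counted from the reactant at its lowest located minimum, by 1.1 kcal/mol, and going from the gas phase to the SMD (solvation model based on density) continuum model of acetonitrile at B3LYP-D3(BJ)/def2-SVP, in electronic energy, moves the barrier, counted from the reactant at its lowest located minimum, by 0.3 kcal/mol, which counts as about the same. For the second solvent, going from the gas phase to a conductor-like polarizable continuum model of toluene at B3LYP-D3(BJ)/def2-SVP, in electronic energy, moves the barrier, counted from the reactant at its lowest located minimum, by 0.5 kcal/mol, which counts as about the same, and going from the gas phase to the SMD (solvation model based on density) continuum model of toluene at B3LYP-D3(BJ)/def2-SVP, in electronic energy, moves the barrier, counted from the reactant at its lowest located minimum, by 0.3 kcal/mol, which counts as about the same.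

Where does the step lead? The path has a reaction energy in electronic energy between the minima at the two ends of the path at ωB97M-V/def2-TZVP//B3LYP-D3(BJ)/def2-SVP in the gas phase that comes to 3.2 kcal/mol. The geometry's own level shows a reaction energy in electronic energy between the minima at the two ends of the path at B3LYP-D3(BJ)/def2-SVP in the gas phase that comes to 0.0 kcal/mol. The fragmentation has a reaction energy in electronic energy between the separate, relaxed molecules of the two sides at ωB97M-V/def2-TZVP//B3LYP-D3(BJ)/def2-SVP in the gas phase that comes to 6.7 kcal/mol. The blind forecast of -9.0 kcal/mol for the reaction energy in electronic energy between the separate, relaxed molecules of the two sides at ωB97M-V/def2-TZVP//B3LYP-D3(BJ)/def2-SVP in the gas phase came out 15.7 kcal/mol too low.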